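Bonds to sort out in `C1CC1[N+:1](=[CH2:3])[O-:5].CC(=O)N(C)C[C:7]#[CH:4]>>CC(=O)N(C)C[C:7]1=[CH:4][CH2:3][N:1](C2CC2)[O:5]1`: C3-C4 and O5-C7 have to form. C3-N1 drops to a single bond and C4-C7 drops to a double bond. No bond is drawn as breaking outright. The step drawn here, read from left to right, is a 1,3-dipolar cycloaddition of a nitrone to an alkyne. Partner A is `[CH2:3]=[N+:1]([O-:5])C1CC1`, which bears N1, C3 and O5, and partner B is `[CH:4]#[C:7]CN(C)C(C)=O`, which bears C4 and C7.

Now the groups at the reacting atoms. N1 carries the cyclopropyl group, and C3 is a methylene end. C4 is the alkyne end that bears a hydrogen. C7 carries a methylene linked to an amide nitrogen, which also bears a methyl group and an acetyl group. O5 ends up bonded to C7, and C3 to C4. The product holds a new five-membered ring. Open questions: how far have the new bonds come at the saddle point, which partner gives electrons, what does bending each partner cost, and how high is the climb?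

Start with geometry. The optimised saddle point has lengths of 2.14 Å for C3-C4 and 2.17 Å for O5-C7 at the transition state. For scale, the finished ring has a C3-C4 distance of 1.51 Å at the product end of the path and an O5-C7 distance of 1.37 Å.

How far has each bond come? For this, by bond order is meant the Wiberg bond order in the IAO basis, by charge the IAO charge, at B3LYP-D3(BJ)/def2-SVP. The new bonds stand at a bond order of 0.37 for C3-C4 at the transition state and a bond order of 0.28 for O5-C7. The old framework at that point shows a bond order of 1.39 for C3-N1, a bond order of 2.49 for C4-C7 and a bond order of 1.22 for N1-O5. In terms of progress, C3-C4 has covered 36% of the way to its product bond order, and O5-C7 has covered 27% of the way to its product bond order. Taking the pair, the two forming bonds have made 31% of their change in bond order on average. Placing the saddle point on the path, the transition state is early. The pair shows a synchronicity of 0.84 at the transition state, and the path runs in one stage.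

Which partner gives electrons? Partner A has given up 0.03 e of charge at the transition state, and partner B has taken up 0.03 e of charge at the transition state.

Now energies: here the level is ωB97M-V/def2-TZVP//B3LYP-D3(BJ)/def2-SVP in the gas phase, energies are told in free energy (harmonic, 1 atm) and a barrier is measured from the separated molecules, save where something else is named. On the frontier orbitals, the gap from the HOMO of partner A to the LUMO of partner B at B3LYP-D3(BJ)/def2-SVP, 6.6 eV, is larger than the gap from the HOMO of partner B to the LUMO of partner A at B3LYP-D3(BJ)/def2-SVP, 6.0 eV.

What does it cost to bend each partner into shape, and what comes back? Splitting the climb, the 12.2 kcal/mol of electronic energy to distort partner A, the 11.1 kcal/mol of electronic energy to distort partner B and the electronic interaction energy of -19.0 kcal/mol between them add up to the barrier of 4.3 kcal/mol in electronic energy above the separated molecules at B3LYP-D3(BJ)/def2-SVP in the gas phase.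

How high is the step once free energy counts? The calculation gives a barrier of 23.8 kcal/mol above the separated molecules, in free energy (harmonic, 1 atm) at ωB97M-V/def2-TZVP//B3LYP-D3(BJ)/def2-SVP in the gas phase.

Where does the step end? It ends at a -37.9 kcal/mol reaction energy between the separate, relaxed molecules of the two sides, in free energy (harmonic, 1 atm) at ωB97M-V/def2-TZVP//B3LYP-D3(BJ)/def2-SVP in the gas phase.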